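`C=[CH:9][CH:2](N)[CH:4](O)[CH:8]=O`

Four carbon atoms, C2, C4, C8 and C9, make up the ring of reacting atoms at the saddle point of `C=[CH:9][CH:2](N)[CH:4](O)[CH:8]=O>>N/[CH:2]=[CH:4]/O.C=[CH:9][CH:8]=O`. In the reactant `C=[CH:9][CH:2](N)[CH:4](O)[CH:8]=O` three of the four ring edges are already bonds. C9, the inner carbon of the vinyl group, is attached to C2, which bears the amino group. C2 is attached to C4, which bears the hydroxyl group. C4 is attached to C8, the carbon of the aldehyde group. Only the edge between C8 and C9 is open. The products show what has to happen. C8-C9 forms, joining the vinyl group directly to the aldehyde carbon and giving `C=[CH:9][CH:8]=O`. C4-C8 breaks and C2-C9 breaks, so both substituents leave the two central carbons. C4-C2 rises to a double bond, and what remains is `N/C=C/O`, with the amino group and the hydroxyl group at the two ends of the new double bond. Two single bonds are thus given up for one new single bond and one new double bond, all within a ring of four atoms.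

How high is the saddle point of such an exchange, and how does the number move when the level of theory changes? On conventions, what follows is electronic energy at B3LYP-D3(BJ)/def2-SVP in the gas phase wherever nothing else is named, with each barrier counted from the minimum at the reactant end of the path. The saddle point and the minima on both sides were optimised at that level, and the other levels are single points on those structures. For the level of the geometries the calculation gives a barrier of 55.1 kcal/mol in electronic energy above the minimum at the reactant end of the path at B3LYP-D3(BJ)/def2-SVP in the gas phase. The energy balance between the two ends of the path comes out as a reaction energy of 9.9 kcal/mol in electronic energy between the minima at the two ends of the path at B3LYP-D3(BJ)/def2-SVP in the gas phase.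

What does the next level make of the same structures? The calculation gives a barrier of 59.4 kcal/mol in electronic energy above the minimum at the reactant end of the path at M06-2X/def2-TZVP//B3LYP-D3(BJ)/def2-SVP in the gas phase. As for the difference, set against B3LYP-D3(BJ)/def2-SVP, M06-2X/def2-TZVP//B3LYP-D3(BJ)/def2-SVP raises the barrier, counted from the minimum at the reactant end of the path, by 4.3 kcal/mol, both in electronic energy in the gas phase. The balance of the step is now a reaction energy of 14.7 kcal/mol in electronic energy between the minima at the two ends of the path at M06-2X/def2-TZVP//B3LYP-D3(BJ)/def2-SVP in the gas phase.

The third level remains. Here the calculation gives a barrier of 60.0 kcal/mol in electronic energy above the minimum at the reactant end of the path at ωB97M-V/def2-TZVP//B3LYP-D3(BJ)/def2-SVP in the gas phase. For the balance of the step it gives a reaction energy of 15.4 kcal/mol in electronic energy between the minima at the two ends of the path at ωB97M-V/def2-TZVP//B3LYP-D3(BJ)/def2-SVP in the gas phase. As for the barrier, set against B3LYP-D3(BJ)/def2-SVP, ωB97M-V/def2-TZVP//B3LYP-D3(BJ)/def2-SVP raises the barrier, counted from the minimum at the reactant end of the path, by 4.8 kcal/mol, both in electronic energy in the gas phase.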